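As drawn, the two reactants are `[O-:1][N+:3]#[C:4]Cl` and `CC(C)(C)/[CH:8]=[CH:7]/[N+](=O)[O-]`. In the first, C4 bears a chlorine atom and is joined by a triple bond to N3, which carries a formal positive charge and holds the negatively charged O1. In the second, C8 bears a tert-butyl group and C7 a nitro group, the two groups lying trans across the double bond. In the product `CC(C)(C)[C@@H:8]1[C:4](Cl)=[N:3][O:1][C@H:7]1[N+](=O)[O-]` a ring of five atoms is drawn. The new bonds are C4-C8 and O1-C7. The bond C4-N3 drops to a double bond, and C8-C7 drops to a single bond.

The forecaster reasoned that only pi bonds are consumed, so that the step should release a great deal of energy. It reasoned that this release would be offset in part by the alkene's lost conjugation with the nitro group and by the cost of closing the ring. For the barrier, the forecaster argued that the nitro group would pull electron density out of the alkene and so ease the attack of C4 on C8. The chlorine atom was thought to shift the orbitals of its partner only slightly. The tert-butyl group next to the new carbon-carbon bond was expected to add some cost. The forecaster judged additions of this kind to be intrinsically easy.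

A word on convention comes before any energy: unless something else is named, an energy here is an electronic energy at ωB97M-V/def2-TZVP on geometries from B3LYP-D3(BJ)/def2-SVP in the gas phase, and a barrier is counted from the separated molecules. For this saddle point the calculation gives a barrier in electronic energy above the separated molecules at ωB97M-V/def2-TZVP//B3LYP-D3(BJ)/def2-SVP in the gas phase that comes to 10.2 kcal/mol. The blind forecast of 12.0 kcal/mol for the barrier in electronic energy above the separated molecules at ωB97M-V/def2-TZVP//B3LYP-D3(BJ)/def2-SVP in the gas phase was 1.8 kcal/mol too high, which counts as a hit. Across the whole step the calculation yields a reaction energy in electronic energy between the separate, relaxed molecules of the two sides at ωB97M-V/def2-TZVP//B3LYP-D3(BJ)/def2-SVP in the gas phase that comes to -59.0 kcal/mol. On that quantity, the blind forecast of -44.0 kcal/mol for the reaction energy in electronic energy between the separate, relaxed molecules of the two sides at ωB97M-V/def2-TZVP//B3LYP-D3(BJ)/def2-SVP in the gas phase was 15.0 kcal/mol too high.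

The same saddle point can be quoted with other figures. With the structures kept fixed, on the geometries optimised at B3LYP-D3(BJ)/def2-SVP, the saddle point's and those of the minima on both sides, the barrier in electronic energy above the separated molecules in the gas phase comes to 4.7 kcal/mol at B3LYP-D3(BJ)/def2-SVP, 3.3 kcal/mol at B3LYP-D3(BJ)/6-31G(d), 9.0 kcal/mol at M06-2X/6-31G(d), 10.1 kcal/mol at ωB97X-D/6-311+G(d,p) and 10.2 kcal/mol at ωB97M-V/def2-TZVP. Each of these can be set against the geometry's own level. In electronic energy in the gas phase, the change from B3LYP-D3(BJ)/def2-SVP to B3LYP-D3(BJ)/6-31G(d)//B3LYP-D3(BJ)/def2-SVP lowers the barrier, counted from the separated molecules, by 1.4 kcal/mol. In electronic energy in the gas phase, the change from B3LYP-D3(BJ)/def2-SVP to M06-2X/6-31G(d)//B3LYP-D3(BJ)/def2-SVP raises the barrier, counted from the separated molecules, by 4.3 kcal/mol. For the third of them, in electronic energy in the gas phase, the change from B3LYP-D3(BJ)/def2-SVP to ωB97X-D/6-311+G(d,p)//B3LYP-D3(BJ)/def2-SVP raises the barrier, counted from the separated molecules, by 5.4 kcal/mol.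

The medium is the remaining variable. Going from the gas phase to a conductor-like polarizable continuum model of toluene at B3LYP-D3(BJ)/def2-SVP, in electronic energy, moves the barrier, counted from the separated molecules, by 1.0 kcal/mol, which counts as about the same. For acetonitrile two continuum models are available: going from the gas phase to a conductor-like polarizable continuum model of acetonitrile at B3LYP-D3(BJ)/def2-SVP, in electronic energy, raises the barrier, counted from the separated molecules, by 1.7 kcal/mol. Going from the gas phase to the SMD (solvation model based on density) continuum model of acetonitrile at B3LYP-D3(BJ)/def2-SVP, in electronic energy, moves the barrier, counted from the separated molecules, by 0.7 kcal/mol, which counts as about the same.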